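Start with the ring in which the bonds change, the ring of the molecule on the left here: `C=[C:2]1O[NH:7][CH2:6][NH:9]1>>[NH:9]=[CH2:6].C=[C:2]1O[NH:7]1`. This step is classed by the bonds that change in it: a carbon-nitrogen bond forms, two carbon-nitrogen bonds break and a carbon-nitrogen single bond becomes a double bond; the other members are steps that start from one molecule, taken from a public data set and computed anew, that share this pattern. Membership goes by the changing bonds and by which of them share an atom, not by what else the molecule bears; the largest member has 10 non-hydrogen atoms.

What do you have in front of you? One neutral molecule, `C=[C:2]1[NH:9][CH2:6][NH:7]O1`, with a five-membered ring of C2, the ring oxygen, N7, C6 and N9. Look at what each of these atoms carries. C2 bears an exocyclic methylene group, joined to it by a double bond, and it is bonded to the ring oxygen and to N9. N7 is bonded to that same oxygen and to C6, and it bears one hydrogen. C6 is a methylene carbon between the two nitrogens, and N9 bears one hydrogen as well.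

Which atoms take part? C2, N7, C6 and N9: at the saddle point they form a ring of four atoms. And which bonds change? N7-C2 forms, between two atoms that are unbonded in the reactant. N9-C2 breaks and C6-N7 breaks. C6-N9 rises to a double bond.

What comes out? You get two molecules: methanimine, `[CH2:6]=[NH:9]`, and `C=[C:2]1[NH:7]O1`, with a new three-membered ring of C2, N7 and the oxygen, in which C2 now bears N7 in place of N9 and N7 bears C2 in place of C6.

The two barriers told here count from the minimum at the reactant end of the path; in this class one molecule passes through the saddle point; all at B3LYP-D3(BJ)/def2-SVP, geometries and harmonic frequencies too, as an ideal gas at 298.15 K and 1 atm. To the electronic barrier are added the changes in zero-point energy and thermal enthalpy and the entropy term, which is minus the temperature times the change in entropy. For this step the calculation gives 95.7 kcal/mol in electronic energy and 91.2 kcal/mol in free energy: its correction is -4.5 kcal/mol. One molecule keeps its translation and nearly all its rotation: the entropy term alone comes to -0.6 kcal/mol. 156 steps of the class are counted: their median correction is -1.9 kcal/mol, and four of five run from -3.6 kcal/mol to -0.6 kcal/mol; this step's correction lies under that range. On a further step of the class take 1.9 kcal/mol off the electronic barrier and keep a margin of 1.7 kcal/mol: that held in at least four of five counted steps. On this step the rule predicts 93.8 kcal/mol, the calculation finds 91.2 kcal/mol, 2.6 kcal/mol away, outside the margin.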